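`COC(=O)c1ccc([C:2]#[C:5][CH2:8][O:1][S@@:3](C)=O)cc1`

Two bonds carry this step: C2-S3 has to be made and C8-O1 has to be broken, in `COC(=O)c1ccc([C:2]#[C:5][CH2:8][O:1][S@@:3](C)=O)cc1>>COC(=O)c1ccc([C:2](=[C:5]=[CH2:8])[S@:3](C)(=O)=[O:1])cc1`. As drawn, from left to right, this step is a [2,3] rearrangement of a propargyl sulfinate to an allenyl sulfone.

The reactant, `COC(=O)c1ccc([C:2]#[C:5][CH2:8][O:1][S@@:3](C)=O)cc1`, is built on a benzene ring with two groups para to each other: a methyl ester and an alkyne. C2 is the alkyne carbon bonded to the ring, and a triple bond joins it to C5. C5 has a single bond to the methylene carbon C8, and C8 carries O1. O1 is singly bonded to the sulfur, S3. S3 also bears a methyl group and a second oxygen, doubly bonded, and it is drawn as a stereocentre.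

The product, `[CH2:8]=[C:5]=[C:2](c1ccc(C(=O)OC)cc1)[S:3](C)(=O)=[O:1]`, is an allene with a methyl sulfone group on its aryl-bearing end. C2 carries the benzene ring, the new bond to S3 and a double bond to C5. C5 is the central allene carbon, doubly bonded to C2 on one side and to C8 on the other. C8 is now a terminal methylene group with its two hydrogens and has no bond to oxygen. S3 holds four groups: C2, the methyl group, O1 and the second oxygen, with both oxygens drawn doubly bonded. At the transition state, the reacting atoms C2, C5, C8, O1 and S3 form a ring of five atoms.

Both levels are run on one set of geometries, from B3LYP-D3(BJ)/def2-SVP; the energies are electronic, in the gas phase; a reaction energy is the difference between the reactant and the product, each at its lowest located minimum. This step's reaction energy is 1.7 kcal/mol at B3LYP-D3(BJ)/def2-SVP and -11.8 kcal/mol at B3LYP-D3(BJ)/def2-TZVP: a shift of -13.5 kcal/mol; so the reaction energy changes sign with the level. Within the class, over 78 counted steps, shifts run from -15.3 kcal/mol to -13.1 kcal/mol in eight cases of ten, with a median of -14.3 kcal/mol; this step, one of those counted, lies inside that span. With a further step of this class in hand, take 14.3 kcal/mol off its reaction energy at B3LYP-D3(BJ)/def2-SVP to estimate the one at B3LYP-D3(BJ)/def2-TZVP, give or take 1.2 kcal/mol, as far as that span reaches from the median; it is the shift's spread that the margin measures: how near either level comes to the true value is another matter. For this step the rule yields 1.7 kcal/mol less 14.3 kcal/mol, that is -12.6 kcal/mol; at B3LYP-D3(BJ)/def2-TZVP the calculation gives -11.8 kcal/mol; the difference, 0.8 kcal/mol, is inside the margin.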